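The groups around the reacting atoms can be read straight from the drawing: `O=[c:3]1[o:1][c:4](-c2ccc(C(F)(F)F)o2)[n:6][s:5]1>>O=[C:3]=[O:1].FC(F)(F)c1ccc([C:4]#[N+:6][S-:5])o1`. C4 carries a furan ring, joined through the furan carbon next to the furan oxygen, and the carbon on the other side of that oxygen bears a trifluoromethyl group. C3 carries a carbonyl oxygen outside the ring and stands between O1 and S5. As drawn, from left to right, this step is a loss of carbon dioxide from a 1,3,4-oxathiazol-2-one to a nitrile sulfide.

The starting material is a five-membered ring of one oxygen, one sulfur, one nitrogen and two carbons. Inside it, O1 links C3 to C4, S5 links C3 to N6, and N6 is bonded to C4. Two molecules stand on the right-hand side. One is carbon dioxide, built from C3, O1 and the carbonyl oxygen. The other is the nitrile sulfide, an open unit in which N6 stands between C4 and S5, with a formal plus charge on N6 and a formal minus charge on S5. Two bonds break, C4-O1 and S5-C3, and these two cuts divide the ring into the two products. Neither product holds a bond between atoms that were apart in the starting material. C3-O1 rises to a double bond, which gives C3 two double bonds to oxygen. C4-N6 is drawn as a triple bond in the nitrile sulfide.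

All energies are electronic energies in the gas phase; one set of geometries, optimised at B3LYP-D3(BJ)/def2-SVP, serves both levels; each reaction energy is taken between the separate, relaxed molecules of the two sides. For this step the calculation gives a reaction energy of 13.2 kcal/mol at B3LYP-D3(BJ)/def2-SVP and of 22.4 kcal/mol at ωB97M-V/def2-TZVP: a shift of +9.2 kcal/mol. Over 261 counted steps of this class, the shift has a median of +7.5 kcal/mol, eight of ten from +6.1 kcal/mol to +9.0 kcal/mol; among those counted, this step lies over that span. For a further step of this class, its reaction energy at B3LYP-D3(BJ)/def2-SVP plus 7.5 kcal/mol stands for the one at ωB97M-V/def2-TZVP, give or take 1.5 kcal/mol (how far the span above reaches from its median); such a margin covers the move from one level to the other and says nothing of the error left at the second. Worked on this step, 13.2 kcal/mol plus 7.5 kcal/mol makes 20.7 kcal/mol; the value computed at ωB97M-V/def2-TZVP is 22.4 kcal/mol, 1.7 kcal/mol away, outside the margin.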